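Here is the drawing to keep on the desk: `O=C(Nc1ccc(Oc2ccnc3[nH]ccc23)c(F)c1)c1cc2ccc[n:9][c:2]2[n:6](-[c:8]2[c:3]([F:4])cc(Br)c[cH:7]2)[c:10]1=[O:5]`, compound P. Start at the far end, at the pyrrole fused to a pyridine, and cross the ether oxygen to a fluorobenzene ring. From there the path runs through the amide and arrives at a pyridone fused to another pyridine. Ring nitrogen N6 sits in that pyridone, between C2 and C10, with pyridine nitrogen N9 bonded to C2. Through N6-C8 it carries a benzene ring bearing bromine and fluorine.

The partner is `C=CCn1c2ccc[n:18][c:14]2[n:11](-[c:17]2[cH:13]ccc[c:15]2F)[c:12]1=O`, compound Q. Walk in from its allyl group, which sits on a nitrogen of an imidazolone fused to a pyridine. The other imidazolone nitrogen, N11, carries a fluorophenyl ring through N11-C17, and pyridine nitrogen N18 is bonded to C14.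

Each shows a biaryl-type turn through the plane. In both drawings the moving bond joins a ring nitrogen to a benzene carbon. Next to the axis of compound P, C3 bears a fluorine, C7 bears a hydrogen, C2 belongs to a fused ring and C10 bears a carbonyl oxygen. Of the four atoms beside the axis of compound Q, C12 bears a carbonyl oxygen, C14 belongs to a fused ring, C13 bears a hydrogen and C15 bears a fluorine. The neighbours are of the same kinds, and the difference at the moving part lies in the ring holding the nitrogen: a pyridone for N6, an imidazolone for N11.

The origin of geometries and energies is the neural network potential OrbMol v2. Picture the benzene ring of compound P swinging about its bond like a door on a hinge, its edges sweeping past the pyridine side and the carbonyl side. At the top C2 of compound P faces C7 and C10 faces C3. The twist about N6-C8 of compound P is about 85° at the outset, 11° at the top and about 90° at the finish. On the edge where C2 of compound P faces C7, the closest contact at the top is N9···H7 at 2.19 Å. Where C10 of compound P passes C3, the nearest approach is O5···F4 at 2.41 Å. At the top N6-C8 of compound P comes to 1.44 Å; it is 1.43 Å at the outset and 1.43 Å at the finish. Numbers mean gas-phase electronic energy, counted from the starting minimum. The calculation shows a climb of 25.8 kcal/mol to the saddle point for compound P. One starting conformer of each molecule was followed. The end minus the start of compound P is 0.0 kcal/mol, too little to call one the lower. The potential imitates ωB97M-V with def2-TZVPD.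

Now swing the fluorophenyl door of compound Q the same way. At the top C14 of compound Q faces C13 and C12 faces C15. The twist of one ring against the other of compound Q goes from about 60° at the outset to 0° at the top and to about 60° at the finish. On the edge where C14 of compound Q faces C13, the closest contact at the top is N18···H13 at 2.01 Å. This door meets a barrier of 13.0 kcal/mol for compound Q. The end of compound Q lies at 0.1 kcal/mol against the start, which counts as level. Compound Q passes over a barrier 12.8 kcal/mol lower than that of compound P. Lay the drawings side by side before reading anything into that gap. These molecules differ in more than the groups beside the axis. The amide arm and the bromine belong to compound P alone, the allyl group to compound Q alone. Each molecule has a single computed saddle point here, and more may exist.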